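Which bonds have to be made and broken in the step `COC(=O)[C:9]#[N+:7][N-:8]C.CO[C:5]#[CH:1]>>COC(=O)[c:9]1[n:7][n:8](C)[cH:1][c:5]1OC`, and what is its barrier? The step drawn here, read from left to right, is a 1,3-dipolar cycloaddition of a nitrile imine to an alkyne.

Two bonds have to be made: C9-C5 and N8-C1. Neither of the remaining changes is a bond that breaks. C9-N7 and C5-C1 are each drawn as triple bonds in the reactants, and each drops to a double bond when the product is written with localised bonds.

The nitrile imine is a chain of three reacting atoms, C9, N7 and N8, in that order. C9 is its carbon end: it bears a methyl ester group, attached through the carbonyl carbon, and carries no hydrogen. N7 is the middle atom, with the formal positive charge, and is bonded to C9 and N8 alone. N8 is the nitrogen end: it has the formal negative charge and bears a methyl group.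

The partner is methoxyacetylene, a terminal alkyne with two carbons. C5 bears the methoxy group through its oxygen, and C1 bears one hydrogen. The drawing fixes which ends join: C9 takes the carbon with the methoxy group, and N8 takes the carbon with the hydrogen.

The product is a pyrazole, a five-membered ring of C9, N7, N8, C1 and C5, closed by the new bonds C9-C5 and N8-C1. In it the methyl ester group stands on C9, the methoxy group on C5, the methyl group on N8 and the hydrogen on C1.

The geometries come from B3LYP-D3(BJ)/def2-SVP; the barriers, electronic energies in the gas phase, count from the separated molecules. At B3LYP-D3(BJ)/def2-SVP this step's barrier is 5.9 kcal/mol, at ωB97M-V/def2-TZVP 9.5 kcal/mol: a move by +3.6 kcal/mol. That move has a median of +3.5 kcal/mol in its class (103 steps computed alike) and runs from +2.6 kcal/mol to +4.8 kcal/mol in eight of ten: this step lies inside that span. For a next step of this class computed alike: add the class's median to the barrier at B3LYP-D3(BJ)/def2-SVP and allow for 1.3 kcal/mol: in eight of ten or more of these steps the sum lay that near the barrier at ωB97M-V/def2-TZVP. For this step the sum is 9.4 kcal/mol and the barrier at ωB97M-V/def2-TZVP 9.5 kcal/mol: 0.1 kcal/mol apart, within the allowance; taken as it is, the barrier at B3LYP-D3(BJ)/def2-SVP misses that at ωB97M-V/def2-TZVP by 3.6 kcal/mol; this step is itself among the 103 steps counted.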